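In `Cl[C:9]#[N+:3][O-:5].CC(=O)[C:2]1=[CH:7]C(=O)C=CC1=O>>CC(=O)[C@@:2]12C(=O)C=CC(=O)[C@@H:7]1[C:9](Cl)=[N:3][O:5]2`, two bonds have to be made, C9-C7 and O5-C2, and no bond is broken outright.

The step drawn here, read from left to right, is a 1,3-dipolar cycloaddition of a nitrile oxide to an alkene.

What does the nitrile oxide bring? `[O-:5][N+:3]#[C:9]Cl` is a chain of four heavy atoms: chlorine, C9, N3 and O5. C9 carries the chlorine and a triple bond to N3. N3 carries a positive formal charge and O5 a negative one, and O5 is bonded to N3 alone.

What does the alkene bring? `CC(=O)[C:2]1=[CH:7]C(=O)C=CC1=O` is a six-membered carbon ring with two ketone carbonyls set opposite each other and two ring double bonds. The one that reacts is C7-C2. C2 carries an acetyl group and stands next to one ring carbonyl; C7 carries a hydrogen and stands next to the other. The second ring double bond lies between two unlabelled carbons, each with its hydrogen, and it stands on both sides of the arrow.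

What happens to the labelled bonds that already exist? C9-N3 drops to a double bond. C7-C2 drops to a single bond. O5-N3 is drawn as a single bond on both sides of the arrow.

What is new in the product? In `CC(=O)[C@:2]12[O:5][N:3]=[C:9](Cl)[C@H:7]1C(=O)C=CC2=O` a second ring closes through O5, N3, C9, C7 and C2, and it shares C7-C2 with the six-membered ring. C2 now bears O5 beside its acetyl group, and C7 bears C9 beside its hydrogen. C9 keeps its chlorine, and N3 and O5 have lost their formal charges.

The geometries come from B3LYP-D3(BJ)/def2-SVP; the barriers, electronic energies in the gas phase, count from the complex of the two partners. Counted from the separated molecules this step's barrier at B3LYP-D3(BJ)/def2-SVP is negative, -3.1 kcal/mol: the two first bind to a complex 9.3 kcal/mol below them, and the saddle point still lies below where they started; so the barriers here count from that complex. Keep basis-set superposition in mind: with a double-zeta basis, partners that sit close use each other's basis functions, so the complex and the saddle point both come out a few kcal/mol too low relative to the separated molecules.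

From B3LYP-D3(BJ)/def2-SVP to B3LYP-D3(BJ)/def2-TZVP this step's barrier goes from 6.2 kcal/mol to 7.5 kcal/mol: by +1.3 kcal/mol. Among the 1,474 steps of its class computed alike the median move is +0.7 kcal/mol; between +0.1 kcal/mol and +1.2 kcal/mol lie eight of ten: this step lies over the upper end of that span. A next step of this class computed alike: its barrier at B3LYP-D3(BJ)/def2-SVP plus the class's median, give or take 0.6 kcal/mol, is what to expect at B3LYP-D3(BJ)/def2-TZVP: it held in eight of ten or more of these steps. For this step the sum is 6.9 kcal/mol and the barrier at B3LYP-D3(BJ)/def2-TZVP 7.5 kcal/mol: 0.6 kcal/mol apart, within the allowance; that allowance is the span's longer side: a step can lie beyond the nearer end of the span and within the allowance; with nothing added the two barriers lie 1.3 kcal/mol apart; this step is one of the 1,474 steps counted.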